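Which bonds have to be made, and which broken? Take the labelled atoms in the reaction as drawn: `O=c1o[cH:7][cH:9][c:1](C(F)(F)F)[cH:3]1.CC(=O)[C:2]#[CH:4]>>CC(=O)[C:2]1=[CH:4][C@H:7]2OC(=O)[C@@H:3]1[C:1](C(F)(F)F)=[CH:9]2`. As drawn, from left to right, this step is a Diels-Alder reaction of a 2-pyrone with an alkyne.

Two bonds form, C3-C2 and C7-C4. What are the two molecules? One is `O=c1[cH:3][c:1](C(F)(F)F)[cH:9][cH:7]o1`, a six-membered ring that holds one oxygen and a carbonyl carbon bonded to that oxygen. C3 is bonded to the carbonyl carbon and C7 to the ring oxygen, with C1 and C9 lying between them. What sits at these atoms? C3, C9 and C7 each carry one hydrogen, and C1 carries the trifluoromethyl group. The other molecule is `[CH:4]#[C:2]C(C)=O`. C2, the partner of C3, carries the acetyl group, and C4, the partner of C7, carries one hydrogen.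

What happens to the bonds already there? No bond breaks. C3-C1 drops to a single bond, and so does C9-C7, while C1-C9 rises to a double bond. C2-C4, a triple bond in the reactant, is a double bond in the product, `CC(=O)[C:2]1=[CH:4][C@@H:7]2[CH:9]=[C:1](C(F)(F)F)[C@H:3]1C(=O)O2`. In that product the carbons C2, C4, C7, C9, C1 and C3 make a six-membered ring, and the lactone bridge of one carbonyl carbon and one oxygen spans C3 and C7.

Every barrier here is an electronic energy at B3LYP-D3(BJ)/def2-SVP; every structure stays as optimised in the gas phase; a solvent model changes the energy alone; as its zero a barrier has the separated molecules. This step's barrier is 14.1 kcal/mol in the gas phase and 14.5 kcal/mol in a conductor-like polarizable continuum model of acetonitrile, a shift of +0.4 kcal/mol with the change of medium. Across the 389 steps counted in this class, eight of ten shifts lie from +0.4 kcal/mol to +2.2 kcal/mol, around a median of +1.3 kcal/mol; this step, itself counted, lies at the lower edge of that span. Where a further step of this class comes in, the barrier in the conductor-like model of acetonitrile is estimated as the one in the gas phase plus 1.3 kcal/mol; the margin on that is 0.9 kcal/mol (so far does the span reach from its median); that margin is on the change of medium alone; at 0.9 kcal/mol the margin is over half of the median's 1.3 kcal/mol: the rule says which way the barrier shifts rather than how far. On the present step 14.1 kcal/mol plus 1.3 kcal/mol comes out at 15.4 kcal/mol, and the calculation in the conductor-like model of acetonitrile has 14.5 kcal/mol, and that leaves 0.9 kcal/mol, inside the margin; with nothing added the gap would be 0.4 kcal/mol: on this step the rule does worse than leaving the barrier as it is.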